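`[CH2:6]=[CH:2]COc1[c:9]c(ccc1C)NC(Nc1cc(c(Cl)cc1)C(F)(F)F)=O`

The bonds at issue are C6-C9 and C6-C2, in `[CH2:6]=[CH:2]COc1[c:9]c(ccc1C)NC(Nc1cc(c(Cl)cc1)C(F)(F)F)=O>>c1cc(cc(c1Cl)C(F)(F)F)NC(Nc1ccc(c2[c:9]1[CH2:6][CH:2]CO2)C)=O`. In kind, the step is an attack of an aryl radical on an allyl group that makes a six-membered ring. C6-C9 forms between the ring carbon C9, which carries the radical, and the terminal alkene carbon C6. C6-C2 drops to a single bond, and in the product the unpaired electron sits on C2. No bond breaks as drawn. C9 lies between two ring carbons: one bears the urea nitrogen, and the other bears the ether oxygen. That oxygen is joined through a methylene group to C2, and the carbon that bears it has the methyl-bearing ring carbon as its other neighbour. C6 carries two hydrogens and is bonded to C2 alone among the heavy atoms. The second aryl ring, with its chlorine and trifluoromethyl group, lies beyond the urea. How far apart are C6 and C9 in the transition structure? The calculation places C6-C9 at 2.33 Å in the transition state, beside C6-C9 at 1.51 Å in the path's last minimum. What happens to the alkene bond? The optimised structures have C6-C2 of length 1.32 Å in the path's first minimum, C6-C2 at 1.34 Å in the transition state and C6-C2 at 1.48 Å at the product end of the path. How high is the step, and where does it finish? For the energies, barriers start from the path's first minimum, in gas-phase free energy (Grimme's treatment of low modes, 1 atm and 298 K). Both energies and geometries were computed with a neural network potential named OrbMol v2. The calculation shows a barrier that comes to 9.5 kcal/mol. For the whole step, the computed balance is a reaction energy that comes to -35.5 kcal/mol from start to end of the path. One starting conformer underlies the barrier. The potential aims to copy ωB97M-V with def2-TZVPD.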